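Look at the groups on the reacting atoms in this step: `CCC[C@H:1]([CH3:3])[O:4][CH:8]=[O:2]>>CCC[CH:1]=[CH2:3].[O:4]=[CH:8][OH:2]`. The step drawn here, read from left to right, is an ester pyrolysis (syn elimination of an acid from a carboxylic or carbonic ester). What sits on C1? A propyl chain, one hydrogen, the methyl carbon C3 and the ester oxygen O4. C3 carries three hydrogens, and one of them is H3. O4 joins C1 to the formyl carbon C8, which bears one hydrogen and the carbonyl oxygen O2. You are looking at a formate ester, `CCC[C@H:1]([CH3:3])[O:4][CH:8]=[O:2]`. And the product side? You find two molecules there: an alkene, `[CH2:3]=[CH:1]CCC`, and formic acid, `[O:4]=[CH:8][OH:2]`. Which bonds are new, and which are gone? H3 passes from C3 to O2: H3-O2 forms and H3-C3 breaks. C1-O4 breaks as well. In the alkene, C3-C1 rises to a double bond. In the acid, O4-C8 rises to a double bond and C8-O2 drops to a single bond, with O2 now the hydroxyl oxygen. Reaction energies are differences between the separate, relaxed molecules of the two sides; one set of geometries, optimised at B3LYP-D3(BJ)/def2-SVP, serves both levels; electronic energies in the gas phase are used throughout. For this step the calculation gives a reaction energy of 24.0 kcal/mol at B3LYP-D3(BJ)/def2-SVP and of 18.5 kcal/mol at B3LYP-D3(BJ)/def2-TZVP: the reaction energy shifts by -5.5 kcal/mol. For this class (220 counted steps), the shift has its median at -5.3 kcal/mol; -6.3 kcal/mol to -4.7 kcal/mol holds eight of ten; among those counted, this step lies inside that span. For a further step of this class, the class's rule gives that step's reaction energy at B3LYP-D3(BJ)/def2-TZVP as the one at B3LYP-D3(BJ)/def2-SVP less 5.3 kcal/mol, with a margin of 1.0 kcal/mol, that span's farthest reach from its median; the margin is on the shift between the two levels alone, not on how accurate either level is. On this step: 24.0 kcal/mol less 5.3 kcal/mol gives 18.7 kcal/mol, where B3LYP-D3(BJ)/def2-TZVP gives 18.5 kcal/mol, 0.2 kcal/mol away, inside the margin.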